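Let's begin at the reacting atoms, and you can do this straight from the drawing. Take `Clc1ccc([C:9]#[N+:3][S-:1])cc1`: C9 carries a benzene ring with a chlorine atom at the position opposite the point of attachment. C9 is triple-bonded to N3, N3 bears a formal plus charge, and S1 at the end of the chain bears a formal minus charge. And the partner? In `CS[C:5]#[C:8]C`, C5 carries a sulfur atom with a methyl group on it, C8 carries a methyl group of its own, and a triple bond joins C5 to C8. Neither carbon bears a hydrogen.

Which end of the chain meets which carbon? Write out both sides and read the labels: `Clc1ccc([C:9]#[N+:3][S-:1])cc1.CS[C:5]#[C:8]C>>CS[c:5]1[c:9](-c2ccc(Cl)cc2)[n:3][s:1][c:8]1C`. You see C9 joined to C5 and S1 joined to C8. Walk round the ring of the product and you count one sulfur, one nitrogen and three carbons, five atoms in all. What has become of the groups? The chlorophenyl ring stays on C9, the sulfur group stays on C5 and the methyl group stays on C8, so the carbon with the sulfur group stands between the other two ring carbons. Nothing leaves: every atom of both reactants is in the product, and as drawn no bond breaks. Two bonds form, C9-C5 and S1-C8, in the same step. C9-N3 and C5-C8, triple bonds as drawn in the reactants, are bonds of the ring in the product.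

What does it cost you to bring the two reactants over the saddle point, and how far does that cost differ from one setting of the calculation to the next?

Energies are electronic, at B3LYP-D3(BJ)/def2-SVP; the barrier is counted from the complex of the two partners; each number in a solvent rests on single points at the gas-phase geometries and is set against the gas phase; 0.5 kcal/mol or less counts as about the same. For the step that joins C9 to C5 and S1 to C8, the calculation finds a barrier of 17.4 kcal/mol in the gas phase. In the conductor-like model acetonitrile raises the barrier by 1.0 kcal/mol and toluene raises it by 0.5 kcal/mol: the second counts as about the same as in the gas phase. In SMD acetonitrile raises the barrier by 1.2 kcal/mol and toluene raises it by 0.6 kcal/mol. Which of the two continuum models is used, the conductor-like one or SMD, moves the barrier by no more than 0.5 kcal/mol for either solvent. The charges are IAO charges. The labelled atoms are S1, N3 and C9 of the chain and C5 and C8 of the triple bond in the partner; at them C9-C5 and S1-C8 form, and C9-N3 and C5-C8, triple as drawn, end as ring bonds. At the transition state the labelled atoms bear about as much charge, signs aside, as at the reactant end of the path. Of every 100 steps computed alike whose labelled atoms bear about as much charge, signs aside, at the transition state, acetonitrile in the conductor-like model lowers the barrier in 46, leaves it about the same in 36 and raises it in 18: this step is one of the 18 with the higher barrier; in SMD acetonitrile raises this step's barrier.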